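`CS[C:3](=[S:2])[O:6][C@H:7]1CCC[CH2:8]1`

Six atoms make up the ring in which the bonds change at the saddle point: S2, C3, O6, C7, C8 and H8. In the reactant `CS[C:3](=[S:2])[O:6][C@H:7]1CCC[CH2:8]1` five of them already stand in a chain. The thiocarbonyl sulfur S2 is doubly bonded to C3, C3 carries the oxygen O6, O6 is attached to the ring carbon C7 of the cyclopentyl group, and C7 is joined to its neighbour C8, which bears H8. The methylthio group on C3 and the remaining three carbons of the cyclopentane ring take no part in the change.

The products fix what has to happen. In `CS[C:3]([SH:2])=[O:6]` the hydrogen sits on sulfur, so H8-S2 forms and H8-C8 breaks. The oxygen has left the carbocycle, so C7-O6 breaks. In `C1C[CH:7]=[CH:8]C1` the bond C8-C7 rises to a double bond. Within the leaving fragment O6-C3 rises to a double bond, while C3-S2 drops to a single bond. One molecule thus gives two, a dithiocarbonate acid and cyclopentene, in one step.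

The saddle point and the minima on both sides were optimised at B3LYP-D3(BJ)/def2-SVP in the gas phase, and the other levels are single points on those structures. Two questions are open. How high is the barrier of this hydrogen transfer, and how much does the number move when the level is changed? For the energies a convention is needed: what follows is electronic energy at B3LYP-D3(BJ)/def2-SVP in the gas phase wherever nothing else is named, with each barrier counted from the reactant at its lowest located minimum.

The shifts come before the barriers themselves, starting with the level that keeps the basis set of the geometry. Set against B3LYP-D3(BJ)/def2-SVP, B3LYP/def2-SVP//B3LYP-D3(BJ)/def2-SVP moves the barrier, counted from the reactant at its lowest located minimum, by 0.0 kcal/mol, which counts as about the same, both in electronic energy in the gas phase. Next comes the step to the other basis set: set against B3LYP-D3(BJ)/def2-SVP, B3LYP-D3(BJ)/def2-TZVP//B3LYP-D3(BJ)/def2-SVP lowers the barrier, counted from the reactant at its lowest located minimum, by 2.0 kcal/mol, both in electronic energy in the gas phase. The remaining level changes both parts of its name: set against B3LYP-D3(BJ)/def2-SVP, ωB97M-V/def2-TZVP//B3LYP-D3(BJ)/def2-SVP raises the barrier, counted from the reactant at its lowest located minimum, by 5.3 kcal/mol, both in electronic energy in the gas phase.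

Now the heights, in the same order of levels. According to the calculation, keeping the structures of the saddle point and of the minima on both sides as B3LYP-D3(BJ)/def2-SVP gave them, the barrier in electronic energy above the reactant at its lowest located minimum in the gas phase is 29.6 kcal/mol at B3LYP-D3(BJ)/def2-SVP, 29.6 kcal/mol at B3LYP/def2-SVP, 27.6 kcal/mol at B3LYP-D3(BJ)/def2-TZVP and 34.9 kcal/mol at ωB97M-V/def2-TZVP.

What does the step cost or return between the separate molecules? At the geometry's own level the calculation gives a 12.9 kcal/mol reaction energy in electronic energy between the separate, relaxed molecules of the two sides at B3LYP-D3(BJ)/def2-SVP in the gas phase. The next level yields a 5.6 kcal/mol reaction energy in electronic energy between the separate, relaxed molecules of the two sides at B3LYP/def2-SVP//B3LYP-D3(BJ)/def2-SVP in the gas phase. Then comes a 7.2 kcal/mol reaction energy in electronic energy between the separate, relaxed molecules of the two sides at B3LYP-D3(BJ)/def2-TZVP//B3LYP-D3(BJ)/def2-SVP in the gas phase. The calculation closes the series with a 10.2 kcal/mol reaction energy in electronic energy between the separate, relaxed molecules of the two sides at ωB97M-V/def2-TZVP//B3LYP-D3(BJ)/def2-SVP in the gas phase.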